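`O=C[C:8]1=[CH:5][C@H:9](c2ccccc2)[N:2]=[N:1][CH2:6]1`

A: C9 carries the phenyl group and is bonded to N2. C6 is a bare methylene bonded to N1, and its neighbour C8 carries the aldehyde group. The drawn ring has six atoms. N1 and N2 are joined by a double bond.

B: What is the step as drawn?

A: It runs `O=C[C:8]1=[CH:5][C@H:9](c2ccccc2)[N:2]=[N:1][CH2:6]1>>O=C[C:8](/[CH:5]=[CH:9]/c1ccccc1)=[CH2:6].[N:2]#[N:1]`.

The step drawn here, read from left to right, is a retro-Diels-Alder loss of dinitrogen from a 3,6-dihydropyridazine to a diene.

B: Which bonds change in the drawing?

A: C9-N2 and C6-N1 break, and N1 and N2 leave as dinitrogen. C5-C8 drops to a single bond, while C9-C5 rises to a double bond, C8-C6 rises to a double bond and N1-N2 rises to a triple bond.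

B: What would one expect from these structures alone?

A: The forecaster reasoned that a thermally allowed six-electron process would run in one stage through a single transition state. It reasoned that partial radical or polar character at C9 would spread into the phenyl ring. The forecaster expected weaker help for C6 from the aldehyde side, so C9-N2 should change before C6-N1. The forecaster judged that the transition state would be central because two bonds would have to break in part and the ring would have to twist. The forecaster judged the barrier from the help of the phenyl group and the aldehyde conjugation.

B: On what footing do the energies stand?

A: What follows is electronic energy at B3LYP-D3(BJ)/def2-SVP in the gas phase wherever nothing else is named, with each barrier counted from the minimum at the reactant end of the path. The bond orders are of Wiberg's kind, in the IAO basis.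

B: Where does the transition state lie?

A: The transition state lies at 24% of the stretch of the path in which the bonds change. For C9-N2 and C6-N1, at 24% of the stretch of the path in which the bonds change the electronic energy at B3LYP-D3(BJ)/def2-SVP in the gas phase is 3.6 kcal/mol above the minimum at the reactant end of the path, with C9-N2 at 1.91 Å (bond order 0.54), C6-N1 at 1.62 Å (0.77). The blind forecast that the transition state would be central does not hold: judged by how far the bond changes have come at the transition state, 29% on average (under 40% early, over 60% late), the transition state is early; the per cent of the stretch says where it lies on the way, which is another measure.

B: How high is the climb to that point?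

A: The climb comes out as a barrier of 7.8 kcal/mol in electronic energy above the minimum at the reactant end of the path at ωB97M-V/def2-TZVP//B3LYP-D3(BJ)/def2-SVP in the gas phase. Beside it stands a barrier of 3.6 kcal/mol in electronic energy above the minimum at the reactant end of the path at B3LYP-D3(BJ)/def2-SVP in the gas phase. The blind forecast of 31.0 kcal/mol for the barrier in electronic energy above the minimum at the reactant end of the path at B3LYP-D3(BJ)/def2-SVP in the gas phase came out 27.4 kcal/mol too high.

B: Do the two carbon-nitrogen bonds change together or one after the other?

A: C9-N2 reaches half of its change at 30% of the stretch of the path in which the bonds change. C6-N1 reaches half of its change at 45% of that stretch. The blind forecast that C9-N2 would change before C6-N1 along the path has the numbers leaning in its favour: they put C9-N2 ahead, though not by enough on every measure for a firm call.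

B: And the shape of the path as a whole?

A: The forecast that the path would run in one stage holds: along the path the bonds change in one stage.

B: Where do C9-N2 and C6-N1 stand beyond the transition state?

A: At 99% of the stretch of the path in which the bonds change the electronic energy at B3LYP-D3(BJ)/def2-SVP in the gas phase is 27.3 kcal/mol below the minimum at the reactant end of the path, with C9-N2 at 2.52 Å (bond order 0.05), C6-N1 at 2.48 Å (0.06). Still, at 99% of that stretch the path is not yet at its end: the energy there lies 10.9 kcal/mol above the minimum at the product end of the path. The calculation gives a reaction energy of -38.2 kcal/mol in electronic energy between the minima at the two ends of the path at B3LYP-D3(BJ)/def2-SVP in the gas phase.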